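Student: How high is the barrier for carbon monoxide leaving `C/N=C(/N)C(=O)C#N`, and what does the saddle point look like?

Let us begin with what a forecaster could see, and what not. It had the drawn structures, the list of bonds that change, and the method and medium; it saw no number of the calculation. With labels, the reaction is `C/N=[C:3](/N)[C:8](=[O:2])[C:9]#N>>[O+:2]#[C-:8].C/N=[C:3](/N)[C:9]#N`. In the reactant the carbonyl carbon C8 is bonded to O2, to C3 and to the cyano carbon C9. C3 also carries an imine nitrogen with a methyl group and an amino group. In the products C8 and O2 make up carbon monoxide, `[C-:8]#[O+:2]`, and C9 is bonded to C3 in `C/N=[C:3](/N)[C:9]#N`. So C3-C8 breaks, C8-C9 breaks, and C3-C9 forms, and the three carbon atoms make a ring of three at the transition state.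

Now the reasoning from the structures alone. The forecaster reasoned that pushing out carbon monoxide should be costly, because two strong sigma bonds would have to loosen before the new carbon-carbon bond repays anything. It expected the leaving fragment to gain its whole stabilisation only late in the step. The forecaster thought two things would moderate the cost. The cyano group was expected to migrate well, since its carbon could bridge two centres while carrying partial negative charge. The forecaster argued that the nitrogen lone pairs next to C3 could feed electron density into C3 as positive character develops there. For the geometry, the forecaster pictured both breaking bonds as stretched but not severed. It expected C3-C8 to be the longer of the two, because C8 would part from C3 while keeping some contact with the bridging C9. The forecaster judged that the transition state would be central.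

Next, the calculation, and whose it is. The saddle point and the energies, at B3LYP-D3/TZVP, come from the RGD1 data set, which assigned the saddle point to this reaction with a trained classifier and reports no path followed from it at a DFT level; ours, on the data set's geometries, are the bond orders and charges, at B3LYP-D3(BJ)/def2-SVP. On the convention for the energies: what follows is electronic energy at B3LYP-D3/TZVP in the gas phase wherever nothing else is named, with each barrier counted from the reactant as the data set optimised it on its own.

The geometry comes before the energies. The calculation gives 2.22 Å for C3-C9 and 1.69 Å for C3-C8 and 2.38 Å for C8-C9 at the transition state. To read how far each bond has changed, note that the bond orders are of Wiberg's kind, in the IAO basis and the charges are IAO charges, at B3LYP-D3(BJ)/def2-SVP on the data set's geometries. On the two breaking bonds: C3-C8 stands at 26% of its change in bond order at the transition state, and C8-C9 stands at 79% of its change in bond order. For the new bond, C3-C9 stands at 22% of its change in bond order. Over all three, the three forming and breaking bonds have made 42% of their change in bond order on average. The migrating carbon appears as C9 with a charge of -0.26 e, beside C3 with a charge of 0.33 e.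

For the climb the calculation gives a 65.4 kcal/mol barrier in electronic energy at B3LYP-D3/TZVP in the gas phase (above the reactant as the data set optimised it on its own). Between the two sides it gives a -4.0 kcal/mol reaction energy in electronic energy at B3LYP-D3/TZVP in the gas phase (between the molecules of the two sides, each as the data set optimised it on its own). For the way back it gives a reverse barrier of 69.4 kcal/mol in electronic energy at B3LYP-D3/TZVP in the gas phase (above the separate products, each as the data set optimised it on its own).

Now item by item. On the barrier: the blind forecast of 48.0 kcal/mol for the barrier in electronic energy at B3LYP-D3/TZVP in the gas phase (above the reactant as the data set optimised it on its own) lies 17.4 kcal/mol under the calculated value. On the bond from C8 to the amidine carbon: the blind forecast of 2.05 Å for C3-C8 at the transition state is 0.36 Å longer than the calculated value. On the bond from C8 to the cyano carbon: the forecast of 1.95 Å for C8-C9 is 0.43 Å shorter than the calculated value. On the place of the saddle point: the blind forecast that the transition state would be central holds: the saddle point is central.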